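`CC(C)[C:7]1=[CH:3][CH2:2][N:9]=[N:6][C@@H:1]1C>>CC(C)/[C:7]([CH:3]=[CH2:2])=[CH:1]\C.[N:9]#[N:6]`

`COC[C:7]1=[CH:3][CH2:2][N:9]=[N:6][C@H:1]1C>>COC/[C:7]([CH:3]=[CH2:2])=[CH:1]\C.[N:9]#[N:6]`

As drawn, from left to right, either reaction is a retro-Diels-Alder loss of dinitrogen from a 3,6-dihydropyridazine to a diene.

A single group separates the two structures: the isopropyl member bears an isopropyl group on C7, and the methoxymethyl member bears a methoxymethyl group on that atom. Each reactant is a six-membered ring of four carbons and two nitrogens, running C1, C7, C3, C2, N9, N6 and back to C1. The ring holds two double bonds, one between C3 and C7 and one between N6 and N9. C2 is a methylene carbon, and C1 carries a hydrogen and a methyl group. The bond changes are the same in both members. Two bonds break, C2-N9 and C1-N6, and both carbon-nitrogen bonds of the ring are lost in this way. No bond forms between atoms that were apart in the reactant. C2-C3 rises to a double bond, C7-C1 rises to a double bond, C3-C7 drops to a single bond, and N6-N9 rises to a triple bond. The varied group stands on C7, an atom that loses no bond to a neighbour. C7 is bonded directly to C1, which loses its bond to N6. The products are dinitrogen and an open-chain diene, which keeps the varied group on C7 and the methyl group on C1.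

The geometries come from B3LYP-D3(BJ)/def2-SVP for both kinds of energy, the harmonic frequencies from the same level; every barrier below is computed at B3LYP-D3(BJ)/def2-SVP in the gas phase; two barriers that lie 1.0 kcal/mol or less apart count as too close to call; for either member a barrier is the height above the reactant at its lowest located minimum; for the free energies every molecule counts as an ideal gas at 1 atm and 298.15 K. In electronic energy one finds a barrier of 9.5 kcal/mol for the isopropyl member and of 8.4 kcal/mol for the methoxymethyl member; the methoxymethyl member's is the lower by 1.1 kcal/mol. In free energy the calculation gives 7.5 kcal/mol for the isopropyl member and 6.8 kcal/mol for the methoxymethyl member, a gap of 0.7 kcal/mol: too close to call. The barriers move by -2.0 kcal/mol for the isopropyl member and by -1.6 kcal/mol for the methoxymethyl member between electronic energy and free energy; taken as the methoxymethyl member's barrier less the isopropyl member's, the gap is -1.1 kcal/mol in electronic energy and -0.7 kcal/mol in free energy, a move of 0.4 kcal/mol. Over 315 counted pairs, made of 253 reactions of this class, by size, the median move is 1.8 kcal/mol for a barrier and 0.4 kcal/mol for a gap, and eight gaps of ten move by 0.7 kcal/mol or less; the order that is called in electronic energy, in 144 pairs, stands in free energy in 120, is turned round in none and is too close to call in 24; this pair is one of those counted. Where a further pair of the class comes in, what the gap is in electronic energy serves as the estimate in free energy, and eight of ten stay within 0.7 kcal/mol of that; a single barrier is another matter: its median move, 1.8 kcal/mol, is at least twice the gap's, 0.4 kcal/mol; these numbers leave aside how near the harmonic treatment comes to the truth. The gap of this pair moves by 0.4 kcal/mol, which lies within the 0.7 kcal/mol that covers eight cases of ten; the pair's order, called in electronic energy, comes too close to call in free energy.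

How often such an estimate holds was counted on some computed cases of the class; for further cases it may hold less often.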